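The cyclopentyl member is drawn as `O=[C:2]1[CH2:7][CH:8]=[CH:3][C@H:6](C2CCCC2)[O:5]1>>O=[C:2]=[O:5].C1CCC(/[CH:6]=[CH:3]\[CH:8]=[CH2:7])C1`, and the 4-(trifluoromethyl)phenyl member as `O=[C:2]1[CH2:7][CH:8]=[CH:3][C@H:6](c2ccc(C(F)(F)F)cc2)[O:5]1>>O=[C:2]=[O:5].FC(F)(F)c1ccc(/[CH:6]=[CH:3]\[CH:8]=[CH2:7])cc1`. Taken from left to right as drawn, the one reaction is a retro-hetero-Diels-Alder loss of carbon dioxide from a 3,6-dihydro-2-pyranone to a diene and so is the other.

The cyclopentyl member and the 4-(trifluoromethyl)phenyl member share one ring frame on the left-hand side and one small molecule on the right-hand side. Each left-hand side is a single molecule, a six-membered ring that contains one oxygen atom and a carbonyl group. Around that ring, O5 links the carbonyl carbon C2 to C6, C6 is bonded to C3, a double bond joins C3 and C8, and the methylene carbon C7 links C8 back to C2. Each right-hand side is two molecules: carbon dioxide, made up of C2, O5 and the carbonyl oxygen, and an open-chain diene with the carbon sequence C7, C8, C3, C6.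

Two bonds of the left-hand side are gone from the right-hand side: C7-C2 breaks and C6-O5 breaks. C8-C3 drops to a single bond. C7-C8 rises to a double bond, C3-C6 rises to a double bond, and O5-C2 rises to a double bond.

The one group changed from one member to the other is the substituent on C6: a cyclopentyl ring in the cyclopentyl member, a 4-(trifluoromethyl)phenyl ring in the 4-(trifluoromethyl)phenyl member. On each side this group sits directly on C6, an atom whose bonds change: in the ring next to O5 on the left, and at the diene end opposite C7 on the right. Within the aryl group, the trifluoromethyl group stands on the ring position opposite the attachment to C6.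

A difference of 1.0 kcal/mol or less is too close to call; above that, the lower reaction energy is the more negative or less positive one; the four reaction energies are electronic energies, computed for the gas phase; a reaction energy is, for both members, the difference between the separate, relaxed molecules of the two sides, left-hand side subtracted from right-hand side; reactants and products keep the structures optimised at B3LYP-D3(BJ)/def2-SVP, at whichever level their energy is computed.

The cyclopentyl member has a reaction energy of 4.9 kcal/mol at B3LYP-D3(BJ)/def2-SVP, the 4-(trifluoromethyl)phenyl member one of -1.1 kcal/mol, so that the 4-(trifluoromethyl)phenyl member lies 6.0 kcal/mol lower.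

At B3LYP-D3(BJ)/def2-TZVP, -2.4 kcal/mol is computed as the reaction energy of the cyclopentyl member, -7.8 kcal/mol as that of the 4-(trifluoromethyl)phenyl member; the two differ by 5.4 kcal/mol, with the 4-(trifluoromethyl)phenyl member the lower.

On paper, the 4-(trifluoromethyl)phenyl member's reaction forwards and the cyclopentyl member's backwards add up to an exchange, whose energy is the 4-(trifluoromethyl)phenyl member's reaction energy less the cyclopentyl member's.

As the level changes, the cyclopentyl member's reaction energy shifts by -7.3 kcal/mol, the 4-(trifluoromethyl)phenyl member's by -6.7 kcal/mol: the difference goes from -6.0 kcal/mol to -5.4 kcal/mol, a change of 0.6 kcal/mol.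

From 306 reactions of this class 387 pairs were formed and counted: a pair's difference changes by a median of 0.3 kcal/mol, against 6.6 kcal/mol for a reaction energy alone, both as sizes; in eight pairs out of ten the change is 0.8 kcal/mol or less; ranking is possible at B3LYP-D3(BJ)/def2-SVP for 285 pairs: at B3LYP-D3(BJ)/def2-TZVP the ranking comes out the same in 259, opposite in none, too close to call in 26; that count includes this pair.

If a further pair from the class is to be judged, carry the difference at B3LYP-D3(BJ)/def2-SVP over unchanged; eight times out of ten the difference at B3LYP-D3(BJ)/def2-TZVP lies within 0.8 kcal/mol of that; the lower member stays the lower in 259 of 285 pairs that can be ranked; single reaction energies are shifted at least twice as much, 6.6 kcal/mol against 0.3 kcal/mol in the median; agreement between the two settings is counted; the accuracy of either level is a separate matter.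

For this pair the rule is off by 0.6 kcal/mol, a miss within the 0.8 kcal/mol that covers eight pairs in ten; the 4-(trifluoromethyl)phenyl member stays the lower member, at B3LYP-D3(BJ)/def2-SVP and at B3LYP-D3(BJ)/def2-TZVP.

How often such an estimate holds was counted on some computed cases of the class; for further cases it may hold less often.

On the same geometries the more reliable ωB97M-V/def2-TZVP gives reaction energies of +4.9 kcal/mol for the cyclopentyl member and +0.4 kcal/mol for the 4-(trifluoromethyl)phenyl member. In electronic energy the step for the cyclopentyl member is therefore uphill, not downhill.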